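For `CCOC(=O)C(C)(C)[CH:9]=[O+:7][BH3-:4]>>CCOC(=O)C(C)(C)[CH2:9][O:7][BH2:4]`, what is each molecule, given that H4-C9 has to be made and B4-H4 has to be broken, and what sits at the reacting atoms?

The step drawn here, read from left to right, is a hydride shift from boron to carbon in the Lewis adduct of a borane and a carbonyl compound.

The new bond is H4-C9, and the bond that is gone is B4-H4: H4 passes from B4 to C9. The reactant is the adduct of borane with an aldehyde. Its carbonyl carbon C9 carries one hydrogen and is doubly bonded to O7, which has a formal positive charge and a single bond to B4. B4 holds H4 and two further hydrogens and has a formal negative charge. C9 is also bonded to a carbon that bears two methyl groups and an ethyl ester group. The product is a neutral alkoxyborane with no formal charges. C9-O7 drops to a single bond. C9 now carries two hydrogens, the former H4 among them, and is a methylene carbon between O7 and the carbon with the two methyl groups. B4 holds two hydrogens and is bonded to three atoms, O7 and those hydrogens.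

A reaction energy is the difference between the reactant and the product, each at its lowest located minimum; the geometries come from B3LYP-D3(BJ)/def2-SVP and stay the same at both levels; the comparison is of electronic energies in the gas phase. The reaction energy of this step is -42.1 kcal/mol at M06-2X/def2-TZVP, -39.6 kcal/mol at ωB97M-V/def2-TZVP; the shift is +2.5 kcal/mol. Among the 253 steps counted for this class, the median shift is +2.2 kcal/mol and eight of ten fall between +1.8 kcal/mol and +2.6 kcal/mol; this step is among those counted and lies inside that span. As to a further step of the class, the reaction energy at ωB97M-V/def2-TZVP is estimated as the one at M06-2X/def2-TZVP plus 2.2 kcal/mol, with a margin of 0.4 kcal/mol, that span's farthest reach from its median; what the margin covers is the shift's spread among the counted steps, not the error of either level. On this step: -42.1 kcal/mol plus 2.2 kcal/mol gives -39.9 kcal/mol; the value computed at ωB97M-V/def2-TZVP is -39.6 kcal/mol, a gap of 0.3 kcal/mol, inside the margin.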